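`O=C1CC[N+:3](=[CH2:2])[N-:6]1.C[CH:7]=[CH2:5]>>C[C@@H:7]1[CH2:2][N:3]2CCC(=O)[N:6]2[CH2:5]1`

`O=C1CC[N+:3](=[CH2:2])[N-:6]1.CNC(=O)[CH:7]=[CH2:5]>>CNC(=O)[C@H:7]1[CH2:2][N:3]2CCC(=O)[N:6]2[CH2:5]1`

As drawn, from left to right, either reaction is a 1,3-dipolar cycloaddition of an azomethine imine to an alkene.

The two reactions differ at a single place: the group on C7 of the alkene is methyl in the methyl member and methylcarbamoyl in the methylcarbamoyl member. The alkene of the methyl member is propene. The alkene of the methylcarbamoyl member is an acrylamide, with its carbonyl carbon bonded to C7 and a methyl group on its amide nitrogen. In each alkene, C7 carries the group and is doubly bonded to the terminal methylene carbon C5. The azomethine imine is the same in both members: a five-membered ring of N3, N6, a carbonyl carbon and two methylene carbons. N3 carries the positive formal charge and a double bond to the exocyclic methylene carbon C2. N6 carries the negative formal charge and is bonded to the carbonyl carbon. In both reactions two bonds form, C2-C7 and N6-C5, while C2-N3 drops to a single bond and C7-C5 drops to a single bond. The changed group therefore sits directly on C7, an atom that gains a bond. Each product is an uncharged bicycle: a new five-membered ring of C7, C2, N3, N6 and C5 shares the N3-N6 bond with the lactam ring.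

One set of geometries, from B3LYP-D3(BJ)/def2-SVP, serves both levels; electronic energy and the gas phase apply to every barrier here; either member's barrier starts from the separated molecules; two barriers that lie 1.0 kcal/mol or less apart count as too close to call. Each member's transition state is the endo one; the exo paths are not compared here. For the methyl member the barrier at M06-2X/def2-TZVP is 13.4 kcal/mol, for the methylcarbamoyl member it is 4.4 kcal/mol: the two lie 9.0 kcal/mol apart, and the methylcarbamoyl member has the lower barrier. The methyl member comes to a barrier of 12.6 kcal/mol at ωB97M-V/def2-TZVP, the methylcarbamoyl member to one of 3.5 kcal/mol; between the two lies a gap of 9.1 kcal/mol, the methylcarbamoyl member being the lower. The barriers move by -0.8 kcal/mol for the methyl member and by -0.9 kcal/mol for the methylcarbamoyl member between M06-2X/def2-TZVP and ωB97M-V/def2-TZVP; taken as the methylcarbamoyl member's barrier less the methyl member's, the gap is -9.0 kcal/mol at M06-2X/def2-TZVP and -9.1 kcal/mol at ωB97M-V/def2-TZVP, a move of 0.1 kcal/mol. Over 242 counted pairs, made of 267 reactions of this class, 0.7 kcal/mol is the median size of a barrier's move and 0.2 kcal/mol that of a gap's; eight of ten gaps move by 0.4 kcal/mol or less; of the 189 pairs whose gap is called at M06-2X/def2-TZVP, the order at ωB97M-V/def2-TZVP is the same in 182, the reverse in none and too close to call in 7; this pair is one of those counted. As for a further pair of this class, what the gap is at M06-2X/def2-TZVP serves as the estimate at ωB97M-V/def2-TZVP, and eight of ten stay within 0.4 kcal/mol of that; against a gap's 0.2 kcal/mol, a barrier's own median move is 0.7 kcal/mol: twice as much or more; how true either level is lies outside these numbers. With 0.1 kcal/mol, the move of this pair's gap lies within the allowance of 0.4 kcal/mol; the methylcarbamoyl member has the lower barrier at M06-2X/def2-TZVP and at ωB97M-V/def2-TZVP alike: the order holds.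

How often such an estimate holds was counted on some computed cases of the class; for further cases it may hold less often.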